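I take the step as drawn: `CC(C)O[C:1]1=[C:4](Cl)[CH2:5][S:7](=O)(=O)[CH2:6]1>>CC(C)O[C:1]([C:4](Cl)=[CH2:5])=[CH2:6].O=[S:7]=O`.

The forecaster reasoned that sulfur would leave with its lone pair. It reasoned that the electron count would then work out with no charged intermediate.

I read the structure for myself before going on. The ring has five members. C1 and C4 share the ring double bond. C1 carries the isopropoxy group through its oxygen, and C4 carries the chlorine. C5 and C6 are methylene carbons, and each is bonded to S7. S7 carries two oxygens. I can read what must change straight off the two sides. C5-S7 breaks. C6-S7 breaks. C5-C4 rises to a double bond, C1-C6 rises to a double bond, and C4-C1 drops to a single bond. What remains is the diene `[CH2:5]=[C:4](Cl)[C:1](=[CH2:6])OC(C)C`, with `O=S=O` gone from the ring. C1 and C4 end up as the two inner carbons of that diene. I commit to that reading and move on.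

The step drawn here, read from left to right, is a cheletropic loss of sulfur dioxide from a 3-sulfolene to a diene.

Two questions come next: how high, and what shape. The forecaster reasoned that the substituents would take a little off the barrier. It thought that a donor on C1 and a polarizable halogen on C4 would stabilize the delocalizing framework at the transition state. It reasoned that this help would count for more there than in the localized double bond of the reactant. The forecaster concluded that it could commit to a single figure for the free-energy barrier.

On the shape, the forecaster reasoned that unsymmetrical substitution would make the two carbon-sulfur cleavages differ. It thought that the alkoxy donor on C1 would feed electron density toward C6. It reasoned that this would help that end detach ahead of the other. The forecaster expected C6-S7 to be the longer bond and C5-S7 to lag. The forecaster judged that the degree of stretching would put the transition state squarely in the middle of the path.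

Now the calculation, one item at a time. One convention comes before any energy: the level is ωB97M-V/def2-TZVP//B3LYP-D3(BJ)/def2-SVP in the gas phase and the energies are given in free energy (harmonic, 1 M), unless something else is named; a barrier is counted from the reactant at its lowest located minimum.

How high is the climb? The barrier in free energy (harmonic, 1 M) above the reactant at its lowest located minimum in the gas phase, always with the saddle point and the minima on both sides as optimised at B3LYP-D3(BJ)/def2-SVP, comes to 16.4 kcal/mol at B3LYP-D3(BJ)/def2-SVP, 18.3 kcal/mol at B3LYP/6-31G(d), 18.6 kcal/mol at B3LYP-D3(BJ)/6-31G(d), 28.9 kcal/mol at M06-2X/def2-TZVP and 30.6 kcal/mol at ωB97M-V/def2-TZVP. The blind forecast of 31.0 kcal/mol for the barrier in free energy (harmonic, 1 M) above the reactant at its lowest located minimum at ωB97M-V/def2-TZVP//B3LYP-D3(BJ)/def2-SVP in the gas phase came out 0.4 kcal/mol too high, which counts as a hit.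

Next the medium. Going from the gas phase to the SMD (solvation model based on density) continuum model of acetonitrile at B3LYP-D3(BJ)/def2-SVP, in electronic energy, moves the barrier, counted from the reactant at its lowest located minimum, by 0.2 kcal/mol, which counts as about the same. A second medium gets the same test: going from the gas phase to the SMD (solvation model based on density) continuum model of toluene at B3LYP-D3(BJ)/def2-SVP, in electronic energy, moves the barrier, counted from the reactant at its lowest located minimum, by 0.1 kcal/mol, which counts as about the same.

Now the balance of the whole step. The two sides end up with a reaction energy of -0.1 kcal/mol in free energy (harmonic, 1 M) between the separate, relaxed molecules of the two sides at ωB97M-V/def2-TZVP//B3LYP-D3(BJ)/def2-SVP in the gas phase.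

Now the geometry of the saddle point. I take the C5 side. The path carries me from C5-S7 measuring 1.84 Å at the reactant end of the path to C5-S7 measuring 2.40 Å at the transition state. The forecast of 2.35 Å for C5-S7 came out 0.05 Å too short, which counts as a hit.

The C6 side is next. This bond runs from C6-S7 measuring 1.83 Å at the reactant end of the path to C6-S7 measuring 2.06 Å at the transition state. The forecast of 2.45 Å for C6-S7 came out 0.39 Å too long. I set the two side by side. C6-S7 at the transition state, 2.06 Å, is shorter than C5-S7, 2.40 Å. The forecast that C6-S7 would be the longer bond and C5-S7 would lag does not hold.

Next I want bond orders. One convention comes ahead of them: the charges are IAO charges and the bond orders are of Wiberg's kind, in the IAO basis, at B3LYP-D3(BJ)/def2-SVP. Around sulfur the saddle point has a C5-S7 bond order of 0.31 at the transition state and a C6-S7 bond order of 0.52. In the carbon frame I read a C5-C4 bond order of 1.39, a C1-C6 bond order of 1.19 and a C4-C1 bond order of 1.37. For the sulfur atom itself I compare S7 with a charge of 1.93 e at the reactant end of the path with S7 with a charge of 1.55 e at the transition state.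

How far has each breaking bond come? C5-S7 has made 58% of its change in bond order, and C6-S7 has made 34% of its change in bond order. At the transition state, C6-S7 is less advanced than C5-S7. On average the two breaking bonds stand at 46% of their change in bond order at the transition state. I also note a synchronicity of 0.74 at the transition state. Along the path the bonds change in one stage.

One question remains: where on the path does the saddle point sit? The blind forecast that the transition state would be central holds: the transition state is central.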